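Let us put the bonds on the board, with the whole step drawn out: `C[C:5](/[CH:7]=[C:2](/Oc1ccccc1)[CH:9]=[CH2:8])=[C:1]=O>>C[C:5]1=[CH:7][C:2](Oc2ccccc2)=[CH:9][CH2:8][C:1]1=O`. One bond has to be made, C1-C8, and it joins the ketene carbon C1 to the methylene end C8 of the vinyl group. Nothing has to break outright; the remaining work is a reshuffling of the double bonds. C1-C5 drops to a single bond, C7-C2 drops to a single bond, and C9-C8 drops to a single bond. C5-C7 rises to a double bond, and C2-C9 rises to a double bond. As drawn, from left to right, this step is a six-electron ring closure of a dienylketene to a cyclohexa-2,4-dienone.

What do we want to know? How high is the saddle point over the open dienylketene? Does that height stay put when we change what we call energy? And how far does it move when we change the method on the same structures, or surround the molecule with a continuum?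

We fix our terms now. Unless something else is named, an energy here is an electronic energy at ωB97M-V/def2-TZVP on geometries from B3LYP-D3(BJ)/def2-SVP in the gas phase, and a barrier is counted from the minimum at the reactant end of the path. With those terms, the ring closure has a barrier of 11.4 kcal/mol in electronic energy above the minimum at the reactant end of the path at ωB97M-V/def2-TZVP//B3LYP-D3(BJ)/def2-SVP in the gas phase.

Now we walk from one kind of energy to the next, keeping the same saddle point on the board. Putting in zero-point energy, we write down a barrier of 10.9 kcal/mol in electronic energy with zero-point energy above the minimum at the reactant end of the path at ωB97M-V/def2-TZVP//B3LYP-D3(BJ)/def2-SVP in the gas phase. Enthalpy is the next line, with a barrier of 10.3 kcal/mol in enthalpy above the minimum at the reactant end of the path at ωB97M-V/def2-TZVP//B3LYP-D3(BJ)/def2-SVP in the gas phase. The harmonic free energy brings a barrier of 12.0 kcal/mol in free energy (harmonic, 1 atm) above the minimum at the reactant end of the path at ωB97M-V/def2-TZVP//B3LYP-D3(BJ)/def2-SVP in the gas phase. With the low modes handled after Grimme, we write a barrier of 11.7 kcal/mol in free energy (low modes after Grimme, 1 atm) above the minimum at the reactant end of the path at ωB97M-V/def2-TZVP//B3LYP-D3(BJ)/def2-SVP in the gas phase.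

The standard state is the reference concentration or pressure at which each dissolved species is taken to be present when a free energy is quoted. Moving the harmonic free energy to the concentration reference, we arrive at a barrier of 12.0 kcal/mol in free energy (harmonic, 1 M) above the minimum at the reactant end of the path at ωB97M-V/def2-TZVP//B3LYP-D3(BJ)/def2-SVP in the gas phase. The low-mode treatment on that reference has a barrier of 11.7 kcal/mol in free energy (low modes after Grimme, 1 M) above the minimum at the reactant end of the path at ωB97M-V/def2-TZVP//B3LYP-D3(BJ)/def2-SVP in the gas phase.

Now we hold the structures fixed and swap the method. Keeping the structures of the saddle point and of the minima on both sides as B3LYP-D3(BJ)/def2-SVP gave them, the barrier in electronic energy above the minimum at the reactant end of the path in the gas phase is 7.7 kcal/mol at B3LYP-D3(BJ)/def2-SVP, 7.4 kcal/mol at B3LYP-D3(BJ)/6-31G(d), 11.4 kcal/mol at M06-2X/6-311+G(d,p), 7.5 kcal/mol at PBE0-D3(BJ)/def2-TZVP and 11.4 kcal/mol at ωB97M-V/def2-TZVP. Set against the level that made the geometries, in electronic energy in the gas phase, the change from B3LYP-D3(BJ)/def2-SVP to M06-2X/6-311+G(d,p)//B3LYP-D3(BJ)/def2-SVP raises the barrier, counted from the minimum at the reactant end of the path, by 3.7 kcal/mol.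

Last on the board comes the surrounding medium. Here, going from the gas phase to a conductor-like polarizable continuum model of acetonitrile at B3LYP-D3(BJ)/def2-SVP, in electronic energy, moves the barrier, counted from the minimum at the reactant end of the path, by 0.3 kcal/mol, which counts as about the same. Turning to the second solvent, going from the gas phase to a conductor-like polarizable continuum model of toluene at B3LYP-D3(BJ)/def2-SVP, in electronic energy, moves the barrier, counted from the minimum at the reactant end of the path, by 0.2 kcal/mol, which counts as about the same.

And where does the step lead? The ring closure ends with a reaction energy of -34.5 kcal/mol in electronic energy between the minima at the two ends of the path at ωB97M-V/def2-TZVP//B3LYP-D3(BJ)/def2-SVP in the gas phase.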